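`Fc1cccc([C:7]2=[C:4](Cl)[C@@H:8]3CC[C@H:5]2[C:1]3=[O:6])c1`

Start with the labels and trust only them: the bonds to look at are C8-C1 and C5-C1, in `Fc1cccc([C:7]2=[C:4](Cl)[C@@H:8]3CC[C@H:5]2[C:1]3=[O:6])c1>>[O+:6]#[C-:1].Fc1cccc([C:7]2=[CH:5]CC[CH:8]=[C:4]2Cl)c1`. Both of these break. C8-C4 rises to a double bond, C7-C5 rises to a double bond, C1-O6 rises to a triple bond, and C4-C7 drops to a single bond. C1 leaves with O6, and the drawn fragment `[C-]#[O+]` is carbon monoxide.

Check the reactant atom by atom. C1 carries O6 as a ketone and bridges C5 and C8. C7 bears the fluorophenyl ring and C4 bears the chlorine. The pair C7 and C4 links C5 and C8, and a chain of two methylene groups links them as well. The remaining product, `Fc1cccc(C2=CCCC=C2Cl)c1`, is a six-membered ring with the chlorine and the fluorophenyl ring on neighbouring carbons. The step drawn here, read from left to right, is a cheletropic loss of carbon monoxide from a cyclic ketone to a diene.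

The drawing stops at connectivity. It leaves open how far C1 must travel from C8 and C5, and what that costs. A sceptic follows C1 and its two neighbours by name. For energies and distances only the calculation can speak, and in it the level is B3LYP-D3(BJ)/def2-SVP in the gas phase, the energies are given in electronic energy and a barrier is counted from the minimum at the reactant end of the path, unless something else is named. Throughout, bond orders are Wiberg bond orders in the IAO basis.

How far from C1 do C8 and C5 stand, and at what energy, at the opening point of the path? Once 4% of the stretch of the path in which the bonds change lies behind, the electronic energy at B3LYP-D3(BJ)/def2-SVP in the gas phase has come to 11.6 kcal/mol above the minimum at the reactant end of the path; C8-C1 measures 1.68 Å (bond order 0.82), C5-C1 measures 1.59 Å (0.88).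

Where does the transition state lie on this path? The transition state lies at 50% of the stretch of the path in which the bonds change.

How high is that saddle point? The climb comes out as a 36.5 kcal/mol barrier at B3LYP-D3(BJ)/def2-SVP in the gas phase, in electronic energy, above the minimum at the reactant end of the path, with a 38.5 kcal/mol barrier at ωB97M-V/def2-TZVP//B3LYP-D3(BJ)/def2-SVP in the gas phase, in electronic energy, above the minimum at the reactant end of the path beside it.

Judged by the two breaking bonds themselves, is the transition state early or late? At the transition state the two breaking bonds stand, on average, at 57% of their change in bond order; under 40% counts as early and over 60% as late, so it is central; the per cent of the stretch measures something else, the place on the way. As for the profile, the path runs in one stage.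

What remains of C8-C1 and C5-C1 at the next point worth checking? Once 98% of the stretch of the path in which the bonds change lies behind, the electronic energy at B3LYP-D3(BJ)/def2-SVP in the gas phase has come to 21.3 kcal/mol above the minimum at the reactant end of the path; C8-C1 measures 2.67 Å (bond order 0.05), C5-C1 measures 2.60 Å (0.06). The point at 98% of that stretch is not the path's end: its energy stands 10.4 kcal/mol above the minimum at the product end of the path. The step carries a reaction energy of 10.9 kcal/mol at B3LYP-D3(BJ)/def2-SVP in the gas phase, in electronic energy, between the minima at the two ends of the path.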